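`[H]/N=[C:1](\C)[CH:9](N)[CH2:5][O:4]C`

C1-O4, C9-C1 and C5-O4 are the bonds to be made and broken in `[H]/N=[C:1](\C)[CH:9](N)[CH2:5][O:4]C>>N[CH:9]=[CH2:5].[H]/N=[C:1](\C)[O:4]C`. In this step a carbon-oxygen bond forms, a carbon-carbon bond breaks, a carbon-oxygen bond breaks and a carbon-carbon single bond becomes a double bond; the steps of its class, steps that start from one molecule, taken from two public data sets and computed anew, all share this pattern of bonds between the same elements. Membership goes by the changing bonds and by which of them share an atom, not by what else the molecule bears; the largest member has 10 non-hydrogen atoms. The reactant is a single open-chain molecule, an imine whose carbon C1 carries a methyl group, a nitrogen with one hydrogen, and C9. That hydrogen is drawn on the same side of the imine double bond as the methyl group, across from C9. C9 is a methine carbon bearing an amino group and one hydrogen, and it links C1 to the methylene carbon C5. It is a stereocentre, drawn with no configuration. C5 holds O4, the oxygen of a methoxy group, and O4 stands three bonds away from C1 along the chain. No atom in the drawing bears a formal charge, and the reactant contains no ring. The new bond C1-O4 joins the methoxy oxygen to the imine carbon, C5-O4 breaks, C9-C1 breaks, and C9-C5 rises to a double bond. At the saddle point the reacting atoms C1, C9, C5 and O4 form a ring of four atoms. One product is an imidate, with C1 bearing O4 where it bore C9; the other is an enamine, with C9 bearing the amino group and C5 a terminal methylene end. Counted from the minimum at the reactant end of the path: electronic energies, gas phase, geometries from B3LYP-D3(BJ)/def2-SVP throughout. This step's barrier reads 72.1 kcal/mol at B3LYP-D3(BJ)/def2-SVP and 74.7 kcal/mol at ωB97M-V/def2-TZVP, a move by +2.6 kcal/mol. For that change the class's median is +3.6 kcal/mol over 343 steps computed alike; eight of ten lie between +0.9 kcal/mol and +6.6 kcal/mol; this step lies inside that span. For a next step computed alike expect the barrier at ωB97M-V/def2-TZVP within 3.0 kcal/mol of its barrier at B3LYP-D3(BJ)/def2-SVP plus the class's median: eight of ten or more of the counted steps lay inside. With nothing added this step's barriers at B3LYP-D3(BJ)/def2-SVP and at ωB97M-V/def2-TZVP lie 2.6 kcal/mol apart; the class's median added gives a sum of 75.7 kcal/mol, 1.0 kcal/mol away: within the allowance. The 343 steps counted include this step.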